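How high is the barrier of this step, `c1coc(/[CH:6]=[CH:9]/[CH2:3][S:2][C:4]#[N:8])n1>>c1coc([C@@H:6]([N:8]=[C:4]=[S:2])[CH:9]=[CH2:3])n1`, and what does its transition state look like?

The forecaster reasoned that six atoms would form one ring at the transition state and that no charged intermediate would be needed. Let us check what that ring is made of by reading the drawing atom by atom. On the left of the arrow, the methylene carbon C3 is bonded to S2, and S2 carries the cyano group, with C4 triple-bonded to N8. C3 is also joined to C9, C9 is double-bonded to C6, and C6 bears the oxazolyl ring. On the right of the arrow, N8 is bonded to C6, C4 stands between N8 and S2, and the double bond of the chain lies between C9 and C3. Compare the two sides. The new bond N8-C6 forms and S2-C3 breaks. Meanwhile C3-C9 rises to a double bond, C9-C6 drops to a single bond, C4-N8 drops to a double bond, and C4-S2 rises to a double bond.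

The step drawn here, read from left to right, is a [3,3]-sigmatropic rearrangement of an allylic cyanate or thiocyanate to an isocyanate or isothiocyanate.

The structures alone take us that far, so we return to the forecaster, whose attention went to the oxazolyl ring on C6. The forecaster reasoned that the conjugation of this ring with the alkene would be given up in the product, and that this would add to the barrier. It also reasoned that the same ring could spread out partial positive or radical character at C6 as S2-C3 loosened. The forecaster expected N8-C6 to be long at the transition state and S2-C3 to be stretched well beyond its normal length. The forecaster argued that the soft sulfur-carbon bond should break readily and that the nitrogen should be a good nucleophilic end. It concluded that these two points would keep the barrier in check. The forecaster judged that neither bond change would be near completion and that the transition state would be central.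

Now we can go through the calculation one question at a time. Energies come next, and unless something else is named, barriers are counted from the reactant at its lowest located minimum and given in electronic energy, in the gas phase, at ωB97M-V/def2-TZVP//B3LYP-D3(BJ)/def2-SVP. The structure between the two ends of the path has a single imaginary frequency of 226i cm-1. Let us take the medium before the main figure. At B3LYP-D3(BJ)/def2-SVP, in electronic energy, the SMD (solvation model based on density) continuum model of acetonitrile in place of the gas phase moves the barrier, counted from the reactant at its lowest located minimum, by 0.0 kcal/mol: the two values count as about the same. At B3LYP-D3(BJ)/def2-SVP, in electronic energy, the SMD (solvation model based on density) continuum model of toluene in place of the gas phase moves the barrier, counted from the reactant at its lowest located minimum, by 0.2 kcal/mol: the two values count as about the same. Then come the functionals, one beside the other. Keeping the structures of the saddle point and of the minima on both sides as B3LYP-D3(BJ)/def2-SVP gave them, the barrier in electronic energy above the reactant at its lowest located minimum in the gas phase is 18.4 kcal/mol at B3LYP-D3(BJ)/def2-SVP, 19.6 kcal/mol at B3LYP-D3(BJ)/def2-TZVP, 27.2 kcal/mol at M06-2X/def2-TZVP, 26.4 kcal/mol at ωB97X-D/6-311+G(d,p) and 27.8 kcal/mol at ωB97M-V/def2-TZVP. The blind forecast of 27.0 kcal/mol for the barrier in electronic energy above the reactant at its lowest located minimum at ωB97M-V/def2-TZVP//B3LYP-D3(BJ)/def2-SVP in the gas phase turned out 0.8 kcal/mol too low, which counts as a hit. For the step as a whole, the calculation gives a reaction energy of 1.5 kcal/mol at ωB97M-V/def2-TZVP//B3LYP-D3(BJ)/def2-SVP in the gas phase, in electronic energy, between the reactant and the product, each at its lowest located minimum.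

Let us go on to the geometry, starting with the bond that forms. The optimised structure has an N8-C6 distance of 2.11 Å at the transition state. The forecast of 2.10 Å for N8-C6 turned out 0.01 Å too short, which counts as a hit. Further on, the path reaches an N8-C6 distance of 1.45 Å at the product end of the path.

Now take the bond that breaks. The path opens with an S2-C3 distance of 1.88 Å at the reactant end of the path. The optimised saddle structure has an S2-C3 distance of 2.82 Å at the transition state. The forecast of 2.35 Å for S2-C3 turned out 0.47 Å too short.

That leaves your second question, the look of the transition state, and for it we need a measure of bonding. Here the bond orders are of Wiberg's kind, in the IAO basis and the charges are IAO charges, at B3LYP-D3(BJ)/def2-SVP. The bond that forms and the bond that breaks stand with N8-C6 with a bond order of 0.32 at the transition state and S2-C3 with a bond order of 0.20. The cyano end of the ring has N8-C4 with a bond order of 2.34 and C4-S2 with a bond order of 1.58. The three-carbon chain has C3-C9 with a bond order of 1.66 and C9-C6 with a bond order of 1.29. Measured against the two ends of the path, N8-C6 has covered 33% of the way to its product bond order, and S2-C3 has covered 79% of the way to its product bond order. The two forming and breaking bonds have made 56% of their change in bond order on average. The blind forecast that the transition state would be central holds: this is a central transition state.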